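The dipole `CC/[CH:2]=[N+:3](/C)[CH2-:4]` has three atoms in its reacting chain, C2, N3 and C4. C2 carries an ethyl group and one hydrogen, N3 carries a methyl group and the formal positive charge, and C4 is a methylene end with the formal negative charge. The alkene `C[C:5](CO)=[CH2:7]` is unsymmetrical: C5 carries a methyl group and a hydroxymethyl group, whereas C7 is a bare methylene end. The two ends of the dipole thus differ, C2 substituted and C4 unsubstituted, and the two ends of the alkene differ in the same way. The reaction as drawn is `CC/[CH:2]=[N+:3](/C)[CH2-:4].C[C:5](CO)=[CH2:7]>>CC[C@H:2]1[N:3](C)[CH2:4][CH2:7][C@:5]1(C)CO`. In it, C2, which bears the ethyl group, bonds to C5, which bears the methyl and hydroxymethyl groups, and the methylene end C4 bonds to the methylene end C7.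

As drawn, from left to right, this step is a 1,3-dipolar cycloaddition of an azomethine ylide to an alkene.

Two bonds form, C2-C5 and C4-C7. C2-N3 drops to a single bond, and C5-C7 drops to a single bond. The product `CC[C@H:2]1[N:3](C)[CH2:4][CH2:7][C@:5]1(C)CO` is a five-membered ring with one nitrogen atom. C5 ends with four carbon neighbours, and the drawing fixes a configuration at C2 and at C5. The transition state studied is exo, with the methyl group as the reference group on the alkene. What the drawing leaves open is the place and height of the transition state and the extent of bond change there.

For the numbers below, here the level is B3LYP-D3(BJ)/def2-SVP in the gas phase, energies are told in electronic energy and a barrier is measured from the complex of the two partners, save where something else is named. For the bonds, the charges are IAO charges and the bond orders are of Wiberg's kind, in the IAO basis.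

Where on the path does the transition state lie? The transition state is reached at 42% of the stretch of the path in which the bonds change. How high is it? The climb to it comes out as a barrier of 10.3 kcal/mol at B3LYP-D3(BJ)/def2-SVP in the gas phase, in electronic energy, above the complex of the two partners. Beside it stands a barrier of 10.4 kcal/mol at ωB97M-V/def2-TZVP//B3LYP-D3(BJ)/def2-SVP in the gas phase, in electronic energy, above the complex of the two partners. How far have the forming bonds, C2-C5 and C4-C7, changed at that point? At the transition state the two forming bonds stand, on average, at 28% of their change in bond order; under 40% counts as early and over 60% as late, so it is early; the per cent of the stretch measures something else, the place on the way. The path runs in one stage.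

The atoms to look at now are C2 and C5 on one side, and C4 and C7 on the other. At 51% of the stretch of the path in which the bonds change, the electronic energy at B3LYP-D3(BJ)/def2-SVP in the gas phase is 8.9 kcal/mol above the complex of the two partners, with C2-C5 at 2.36 Å (bond order 0.38), C4-C7 at 2.26 Å (0.45). The bonds to read at the next point are C2-C5 and C4-C7. At 97% of that stretch the energy is -36.4 kcal/mol, with C2-C5 at 1.75 Å (bond order 0.88), C4-C7 at 1.61 Å (0.96). At 97% of that stretch the path is not yet at its end: the energy there lies 16.7 kcal/mol above the minimum at the product end of the path. The step as a whole has a -53.1 kcal/mol reaction energy at B3LYP-D3(BJ)/def2-SVP in the gas phase, in electronic energy, between the minima at the two ends of the path. With the geometries unchanged, a better level, ωB97M-V/def2-TZVP, gives this step a reaction energy of -62.2 kcal/mol.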